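`C[C:2]1(C)[O:7][CH:9]=[C:5]1C(=O)C(F)(F)F>>C[C:2](C)=[C:5](C(=O)C(F)(F)F)[CH:9]=[O:7]`

`COC(=O)O[C:5]1=[CH:9][O:7][C:2]1(C)C>>COC(=O)O[C:5]([CH:9]=[O:7])=[C:2](C)C`

The two reactions drawn here belong to one class: read from left to right, each is a four-electron ring opening of a 2H-oxete.

One group on C5 is the single change between the two structures. The trifluoroacetyl member has a ketone carbonyl bonded straight to C5, and that carbonyl bears a trifluoromethyl group. The methoxycarbonyloxy member has an oxygen on C5, and that oxygen leads on to a carbonyl bearing a methoxy group. The rest is shared: each molecule is a four-membered ring of C2, O7, C9 and C5, with two methyl groups on C2, one hydrogen on C9 and a double bond between C9 and C5.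

In both reactions O7-C2 breaks and the ring opens. O7-C9 rises to a double bond, C5-C2 rises to a double bond, and C9-C5 drops to a single bond. The changed group sits on C5, an atom of C5-C2 and C9-C5, bonded directly to C2, one end of the bond that breaks. The atoms of the group itself take part in none of these changes as drawn.

Each product is an open-chain aldehyde. C9 and O7 make up the aldehyde group on C5, and C5 is double-bonded to C2, which carries the two methyl groups. The trifluoroacetyl member's product has the ketone carbonyl on C5, and the methoxycarbonyloxy member's product has the oxygen of its group there.

Gaps of 1.0 kcal/mol or less are left uncalled; the barriers are given in electronic energy, in the gas phase; both levels use one set of geometries, optimised at B3LYP-D3(BJ)/def2-SVP; either member's barrier starts from the reactant at its lowest located minimum.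

At B3LYP-D3(BJ)/def2-SVP the calculation gives 18.9 kcal/mol for the trifluoroacetyl member and 23.9 kcal/mol for the methoxycarbonyloxy member; the gap is 5.0 kcal/mol, and the lower barrier is the trifluoroacetyl member's.

At B3LYP-D3(BJ)/def2-TZVP the barrier is 17.4 kcal/mol for the trifluoroacetyl member and 21.5 kcal/mol for the methoxycarbonyloxy member; the trifluoroacetyl member's is the lower by 4.1 kcal/mol.

Set against B3LYP-D3(BJ)/def2-SVP, B3LYP-D3(BJ)/def2-TZVP moves the trifluoroacetyl member's barrier by -1.5 kcal/mol and the methoxycarbonyloxy member's by -2.4 kcal/mol; the methoxycarbonyloxy member's barrier less the trifluoroacetyl member's makes a gap of +5.0 kcal/mol before the change and of +4.1 kcal/mol after, a move of 0.9 kcal/mol.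

Among 368 counted pairs that 264 reactions of the class form, the same change of level moves a barrier by 1.8 kcal/mol in the median and a pair's gap by 0.3 kcal/mol, sizes without sign; eight of ten gaps move by 0.6 kcal/mol or less; of the 296 pairs whose gap is called at B3LYP-D3(BJ)/def2-SVP, the order at B3LYP-D3(BJ)/def2-TZVP is the same in 291, the reverse in none and too close to call in 5; the count takes in this pair too.

If a further pair of this class is in question, take the gap at B3LYP-D3(BJ)/def2-SVP as the estimate of the gap at B3LYP-D3(BJ)/def2-TZVP, usually to within 0.6 kcal/mol; a barrier by itself moves by 1.8 kcal/mol in the median, at least twice as far as a gap (0.3 kcal/mol); what is counted is what the change of level does to a pair's gap, not the error of either level.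

This pair's gap moves by 0.9 kcal/mol, beyond the allowance of 0.6 kcal/mol; and the order stands: the lower barrier is the trifluoroacetyl member's at B3LYP-D3(BJ)/def2-SVP and at B3LYP-D3(BJ)/def2-TZVP.

How often such an estimate holds was counted on some computed cases of the class; for further cases it may hold less often.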